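I take the forecaster's seat and look at the drawing: `O=[C:7]1[CH2:4][C@:2](c2ccccc2)(c2ccncc2)[O:5]1>>O=[C:7]=[O:5].c1ccc([C:2](c2ccncc2)=[CH2:4])cc1`. The forecaster reasoned that the four-membered ring would open and let carbon dioxide go.

The step drawn here, read from left to right, is a loss of carbon dioxide from a beta-lactone ([2+2] cycloreversion to an alkene).

I read the structures before anything else. The ring has four atoms: C2, C4, C7 and O5. C7 is the carbonyl carbon, bonded to C4 and O5. O5 links C7 to C2. C2 carries a phenyl ring and a pyridyl ring. C4 is a bare methylene. Two bonds break: C4-C7 and C2-O5. C4-C2 rises to a double bond. O5-C7 rises to a double bond as well. Carbon dioxide takes C7 and O5. The alkene takes C2 and C4, and C2 keeps both of its rings. That much is certain from the drawing.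

Now the forecaster's reasoning, step by step. It reasoned that stretching C2-O5 would place positive charge on a carbon bearing two aryl rings. It expected the carboxylate-like side to absorb the negative charge. The forecaster judged that the pyridyl ring would temper the help a little. It still expected the two rings to make the carbon-oxygen cleavage much easier. C4-C7 should get no such help from a bare methylene, and that bond should lag. The forecaster pictured C2-O5 as long at the saddle point and C4-C7 as only partly broken. It concluded that one bond far along and the other partial would make a central transition state. The forecaster argued that the aryl rings would ease the barrier and that separating charge in the gas phase would cost energy. It guessed a figure for each length and one for the barrier.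

That is the forecast. I commit to it as the thing to test, and I turn to the calculation one item at a time.

I begin with the carbon-carbon bond. The optimised reactant has C4-C7 at 1.52 Å at the reactant end of the path. The saddle point shows C4-C7 at 1.68 Å at the transition state. The forecast of 1.90 Å for C4-C7 was 0.22 Å too long.

The carbon-oxygen bond comes next. The reactant has C2-O5 at 1.47 Å at the reactant end of the path. The saddle point shows C2-O5 at 2.29 Å at the transition state. The forecast of 2.20 Å for C2-O5 was 0.09 Å too short, which counts as a hit.

Lengths are done. I need a yardstick for the next question, and here it is: by bond order is meant the Wiberg bond order in the IAO basis, by charge the IAO charge, at B3LYP-D3(BJ)/def2-SVP. The saddle point carries C4-C7 with a bond order of 0.68 at the transition state, beside C2-O5 with a bond order of 0.14. The other pair on my list carries C4-C2 with a bond order of 1.16 and O5-C7 with a bond order of 1.48. Now I convert the breaking bonds into progress. C4-C7 has covered 28% of the way to its product bond order. C2-O5 has covered 85% of the way to its product bond order. The two breaking bonds have made 56% of their change in bond order on average. The blind forecast that the transition state would be central holds: this is a central transition state.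

I check two atoms of the ring before I leave the geometry. For the oxygen I set O5 with a charge of -0.37 e at the reactant end of the path beside O5 with a charge of -0.55 e at the transition state. For the carbon with the two rings I set C2 with a charge of 0.22 e at the reactant end of the path beside C2 with a charge of 0.21 e at the transition state.

Energies remain, and I fix the convention first: barriers are counted from the reactant at its lowest located minimum; unless something else is named they are given in free energy (harmonic, 1 M), in the gas phase, at ωB97M-V/def2-TZVP//B3LYP-D3(BJ)/def2-SVP. The whole step comes to a reaction energy of -21.6 kcal/mol in free energy (harmonic, 1 M) between the separate, relaxed molecules of the two sides at ωB97M-V/def2-TZVP//B3LYP-D3(BJ)/def2-SVP in the gas phase. One question is left, the height of the pass. On the geometries optimised at B3LYP-D3(BJ)/def2-SVP, the saddle point's and those of the minima on both sides, the barrier in free energy (harmonic, 1 M) above the reactant at its lowest located minimum in the gas phase comes to 27.0 kcal/mol at B3LYP-D3(BJ)/def2-SVP, 37.4 kcal/mol at M06-2X/6-31G(d), 32.8 kcal/mol at PBE0-D3(BJ)/def2-SVP, 36.6 kcal/mol at ωB97X-D/def2-SVP and 34.5 kcal/mol at ωB97M-V/def2-TZVP. The blind forecast of 28.0 kcal/mol for the barrier in free energy (harmonic, 1 M) above the reactant at its lowest located minimum at ωB97M-V/def2-TZVP//B3LYP-D3(BJ)/def2-SVP in the gas phase was 6.5 kcal/mol too low.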